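`Fc1ccc([NH2+:6][BH3-:3])cc1.[CH2:4]=[O:2]`

What happens to the barrier of this double hydrogen transfer when a methyl group replaces the hydrogen on C4?

Begin with the drawing, `Fc1ccc([NH2+:6][BH3-:3])cc1.[CH2:4]=[O:2]>>Fc1ccc([NH:6][BH2:3])cc1.[CH3:4][OH:2]`. On the left, `[BH3-:3][NH2+:6]c1ccc(F)cc1` carries H3 on B3 and H6 on N6, and the carbonyl partner `[CH2:4]=[O:2]` has a hydrogen on C4. In the second member that partner is `C[CH:4]=[O:2]`, with a methyl group on C4. The partner that holds boron and nitrogen is the same in both members. Reading across the arrow, H3-C4 and H6-O2 form, while B3-H3 and H6-N6 break. The varied group stands directly on C4, the atom that receives H3.

What would one expect from these structures alone? The forecaster reasoned that the attack of H3 on C4 would be the decisive event. It reasoned that a methyl group would push electron density toward C4 and would blunt the electrophilicity of that carbon. A methyl group should also stabilize the starting carbonyl compound more than the transition state. The same donation should make O2 somewhat more basic, but the forecaster judged that effect secondary. The forecaster expected the hydrogen member to have the lower barrier, and it guessed a definite gap to the methyl member.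

Energies are given in electronic energy at ωB97M-V/def2-TZVP//B3LYP-D3(BJ)/def2-SVP in the gas phase, unless something else is named, and a barrier is counted from the separated molecules. The blind forecast that the hydrogen member would have the lower barrier holds: the barrier in electronic energy above the separated molecules at ωB97M-V/def2-TZVP//B3LYP-D3(BJ)/def2-SVP in the gas phase for the methyl member, 4.6 kcal/mol, is higher than that for the hydrogen member, 1.5 kcal/mol. On the size of the difference, the blind forecast of 2.5 kcal/mol for the gap by which the hydrogen member would lie below the other, both barriers taken in electronic energy above the separated molecules at ωB97M-V/def2-TZVP//B3LYP-D3(BJ)/def2-SVP in the gas phase, came out 0.6 kcal/mol too small, which counts as a hit. The barrier in electronic energy above the separated molecules at ωB97M-V/def2-TZVP//B3LYP-D3(BJ)/def2-SVP in the gas phase of the methyl member lies 3.1 kcal/mol above that of the hydrogen member.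

Now open each transition state. The hydrogen member shows H6-O2 at 1.41 Å and H3-C4 at 1.42 Å and H6-N6 at 1.12 Å and B3-H3 at 1.36 Å at the transition state of the hydrogen member. The methyl member shows H6-O2 at 1.36 Å and H3-C4 at 1.40 Å and H6-N6 at 1.15 Å and B3-H3 at 1.36 Å at the transition state of the methyl member. The bond orders are of Wiberg's kind, in the IAO basis, at B3LYP-D3(BJ)/def2-SVP. On the H3 side, at the transition state of the hydrogen member, B3-H3 and H3-C4 are about equally far along, and H3-C4 is further along than H6-O2 at the transition state of the hydrogen member. For H6, travelling from N6 to O2, H6-O2 and H6-N6 are about equally far along at the transition state of the hydrogen member. Put those two questions to the methyl member: B3-H3 and H3-C4 are about equally far along at the transition state of the methyl member, and H6-O2 and H6-N6 are about equally far along at the transition state of the methyl member. Across the four bonds, the transition state is early in both members.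

Next, set the members side by side, beginning at the oxygen end, where H6 arrives: H6-O2 at the transition state of the methyl member, 1.36 Å, is shorter than that bond at the transition state of the hydrogen member, 1.41 Å. The two members are about the same in the H3-C4 distance, the H6-N6 distance, the B3-H3 distance, the share of its change in bond order that H6-O2 has made, the share of its change in bond order that H3-C4 has made, the share of its change in bond order that H6-N6 has made and the share of its change in bond order that B3-H3 has made, all at the transition state. As for where the step ends, the reaction energy in electronic energy between the separate, relaxed molecules of the two sides at ωB97M-V/def2-TZVP//B3LYP-D3(BJ)/def2-SVP in the gas phase for the methyl member, -25.0 kcal/mol, is higher than that for the hydrogen member, -30.8 kcal/mol. As a last look at the barriers, the barrier in electronic energy above the separated molecules at B3LYP-D3(BJ)/def2-SVP in the gas phase for the hydrogen member, -6.0 kcal/mol, is lower than that for the methyl member, -2.8 kcal/mol.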